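`C[CH2:4][NH:1][CH:7](O)O`

Which bonds have to be made and which broken, among H4-H7, C7-H7, C4-H4 and C4-N1, in `C[CH2:4][NH:1][CH:7](O)O>>C/[CH:4]=[NH+:1]\[C-:7](O)O.[H][H]`? What changes in this step is this: a hydrogen-hydrogen bond forms, two carbon-hydrogen bonds break and a carbon-nitrogen single bond becomes a double bond; the class of this step holds steps that start from one molecule, taken from two public data sets and computed anew, that share one pattern of such changes with it. The sorting looks at the changing bonds and at which of them share an atom, at nothing beyond in the molecule; the members hold up to 7 non-hydrogen atoms.

What does the starting molecule carry at these atoms? It is an open-chain secondary amine: N1 bears one hydrogen and stands between two carbons, C4 and C7. C4 is the methylene carbon of an ethyl group and bears a methyl group and two hydrogens, one of them H4. C7 bears two hydroxyl groups and one hydrogen, H7.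

Where do the two named hydrogens go? C4-H4 breaks and C7-H7 breaks, and H4-H7 forms, which gives a molecule of dihydrogen. The two carbons that give up these hydrogens are both bonded to N1.

What is new in the other product? C4-N1 rises to a double bond. C4 now bears the methyl group and one hydrogen. N1 bears its hydrogen and a formal positive charge, and C7 bears the two hydroxyl groups and a formal negative charge.

Both barriers are electronic energies in the gas phase, counted from the minimum at the reactant end of the path, on geometries from B3LYP-D3(BJ)/def2-SVP. 84.1 kcal/mol at M06-2X/def2-TZVP, 84.5 kcal/mol at ωB97M-V/def2-TZVP: this step's barrier moves by +0.4 kcal/mol between the two. The 49 steps of its class computed alike show +0.1 kcal/mol in the median for that change, eight of ten between -0.5 kcal/mol and +0.5 kcal/mol: this step lies inside that span. A small median move, +0.1 kcal/mol: the allowance is what to mind; take the barrier at M06-2X/def2-TZVP of a next step computed alike and add the median of its class; the barrier at ωB97M-V/def2-TZVP should lie within 0.6 kcal/mol of that: it held in eight of ten or more of these steps. Two distances for this step: 0.4 kcal/mol between its barriers at M06-2X/def2-TZVP and at ωB97M-V/def2-TZVP as they stand, 0.3 kcal/mol once the median is added (84.2 kcal/mol): the latter is within the allowance. This step belongs to the 49 steps counted.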